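Read across `COC(=O)CC[CH:1]=[O+:6][BH3-:5]>>COC(=O)CC[CH2:1][O:6][BH2:5]` and the bonds to make and break are plain: H5-C1 forms and B5-H5 breaks. The step drawn here, read from left to right, is a hydride shift from boron to carbon in the Lewis adduct of a borane and a carbonyl compound.

Start on the left, with the reactant `[BH3-:5][O+:6]=[CH:1]CCC(=O)OC`. O6 is joined to C1 by a double bond and to B5 by a single bond. O6 carries a formal plus charge and B5 a formal minus charge. B5 holds three hydrogens, and H5 is one of them. It bears no carbon group. C1 holds one hydrogen of its own, and its other neighbour is a methylene group. That methylene group is joined to a second one, and the second one to the carbon of a methyl ester, with its carbonyl oxygen and its methoxy group. O6 bears nothing beyond C1 and B5.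

Now the right, the product `[BH2:5][O:6][CH2:1]CCC(=O)OC`. It has no formal charges. C1 holds two hydrogens, its own and the former H5, and is now a methylene carbon. C1-O6 drops to a single bond. O6 is still joined to B5, and B5 holds the two hydrogens that remain to it. The link between B5 and O6 is drawn as a single line on both sides of the arrow, so the drawing shows no change in it.

The atom count is the same on both sides: one molecule rearranges, no partner comes in and nothing leaves. B5 and C1 are both bonded to O6, so H5 moves between two atoms that share a neighbour. The ester group stands two methylene groups away from C1, and every bond in it is drawn the same on both sides. The same goes for the chain that links it to C1.

That leaves the questions to put to the path. How high is the climb from the left-hand structure, how far have H5-C1 and B5-H5 come at the saddle point, and where does this step stand among others of its class?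

Counted from the minimum at the reactant end of the path, the energies are electronic, at B3LYP-D3(BJ)/def2-SVP in the gas phase; how far a bond has come is measured by the share made of its change in Wiberg bond order from end to end of the path. The barrier comes to 17.0 kcal/mol, the reaction energy to -35.7 kcal/mol. The saddle point has H5-C1 at 2.06 Å (bond order 0.07) and B5-H5 at 1.24 Å (bond order 0.86). There the two forming and breaking bonds have come 10% of their way on the mean; in its class, 180 steps computed alike, the median is 11% and eight of ten lie between 4% and 14%: this step lies inside that span. Halved at the median of their reaction energies, -37.6 kcal/mol, these steps show a median of 12% at the saddle points of the more downhill half and of 9% in the other half: 3 points apart, the more downhill half the further along, but step by step the tie is weak (a correlation of -0.23 between reaction energy and progress; short of -0.50): in this class the two halves do not part clearly; this step is of the less downhill half. Beside two other classes computed alike, from the most downhill on, each with its median reaction energy and the median of how far the bonds have come at its saddle points: this step's own class, 180 steps: -37.6 kcal/mol, 11%; 131 steps of the kind a transfer of two hydrogens from formic acid to a carbonyl group, drawn as one step: -17.1 kcal/mol, 42%; 494 steps of the kind a retro-hetero-Diels-Alder loss of carbon dioxide from a 3,6-dihydro-2-pyranone to a diene: -0.4 kcal/mol, 53%. Within 7 points of the median of this step's class: there lie eight of ten or more of its steps, and so much a next step of the class has to allow for.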